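`C[C@H:8]1[CH2:7][C@@:6]1(N)[CH:2]=O`

C6 carries an amino group and the formyl carbon C2, and its ring neighbour C8 carries a methyl group: `C[C@H:8]1[CH2:7][C@@:6]1(N)[CH:2]=O>>C[C@H:8]([CH:2]=O)[C:6](N)=[CH2:7]`. A carbon-carbon bond forms, two carbon-carbon bonds break and a carbon-carbon single bond becomes a double bond: this pattern the step shares with the other members of its class, steps that start from one molecule, all from two public data sets, all recomputed at one level. The class takes in which changing bonds share an atom and leaves out all else in a structure; in size the members go up to 10 non-hydrogen atoms.

Going by the labels, the reactant is an aminocyclopropane carbaldehyde: C6, C7 and C8 make up a three-membered ring. Of the ring carbons, C6 bears no hydrogen, C8 bears one and C7 bears two. A configuration is drawn at both C6 and C8.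

Now the changes. C8-C7 breaks, and this opens the ring. C6-C2 breaks, which takes the formyl carbon off the amino-bearing carbon. C8-C2 forms, which joins the formyl carbon to the methyl-bearing carbon. C6-C7 rises to a double bond. At the saddle point C2, C6, C7 and C8 form a ring of four atoms.

The product is an open-chain isomer of the reactant, an enamine that also holds an aldehyde group. What is new in it: C8 now bears the formyl group, and the amino group stands on the alkene carbon C6, whose double-bond partner C7 is a terminal methylene. A configuration is drawn at C8 alone.

The two barriers are taken from the minimum at the reactant end of the path; one level serves throughout, B3LYP-D3(BJ)/def2-SVP, for geometries and harmonic frequencies too; free energies are for an ideal gas at 1 atm, 298.15 K; in this class one molecule passes through the saddle point. A free energy of activation holds more than the electronic barrier: the changes in zero-point energy and thermal enthalpy, and the entropy change times minus the temperature. This step's barrier: 63.4 kcal/mol in electronic energy, 61.0 kcal/mol in free energy; the correction is -2.4 kcal/mol. The class is counted over 406 steps: their median correction is -2.1 kcal/mol, and four in five of them fall between -3.5 kcal/mol and -1.0 kcal/mol; the step told here lies inside that range. To estimate a further step of this class, take 2.1 kcal/mol off its electronic barrier and expect to be within 1.4 kcal/mol, as for at least four in five counted steps. Checked on this step itself: 61.3 kcal/mol from the rule, 61.0 kcal/mol from the calculation, a distance of 0.3 kcal/mol, inside the margin.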